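`O=c1o[cH:4][cH:6][c:8](C(F)(F)F)[cH:9]1.C[C:1]#[C:5]C>>C[C:1]1=[C:5](C)[C@@H:4]2OC(=O)[C@H:9]1[C:8](C(F)(F)F)=[CH:6]2`

`CO[c:8]1[cH:6][cH:4]oc(=O)[cH:9]1.C[C:1]#[C:5]C>>CO[C:8]1=[CH:6][C@H:4]2OC(=O)[C@@H:9]1[C:1](C)=[C:5]2C`

Read from left to right, both reactions drawn here are of one class: each is a Diels-Alder reaction of a 2-pyrone with an alkyne.

The single change between the two structures is the group on C8 of the pyrone ring: a trifluoromethyl group in the trifluoromethyl member, a methoxy group in the methoxy member. In both members the six-membered ring contains a lactone unit, in which the ring oxygen is bonded to C4 and to a carbonyl carbon, and that carbonyl carbon is bonded to C9. The remaining ring atoms run C4, C6, C8, C9, with double bonds drawn at C6-C4 and C9-C8. The partner is the same alkyne in both members, with the triple bond C1-C5 and one methyl group on each of C1 and C5. Two bonds form, C9-C1 and C4-C5, joining the two ends of the diene unit to the two ends of the alkyne. No bond is drawn as breaking: every pair of atoms bonded in the reactants stays bonded in the product. C6-C4 drops to a single bond, C9-C8 drops to a single bond, C8-C6 rises to a double bond, and C1-C5 drops to a double bond. C8 takes on no new bond partner; it is next to C9, one end of the new bond C9-C1. Each product is a bridged bicyclic lactone with C4 and C9 as bridgeheads, joined by three two-atom bridges: the ring oxygen with the carbonyl carbon, C5 with C1, and C6 with C8, which carries the varied group.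

The geometries come from B3LYP-D3(BJ)/def2-SVP for both kinds of energy, the harmonic frequencies from the same level; the numbers compared are barriers at B3LYP-D3(BJ)/def2-SVP in the gas phase; the two barriers have the same kind of zero: the separated molecules; a gap is called only where it is larger than 1.0 kcal/mol; for the free energies every molecule counts as an ideal gas at 1 atm and 298.15 K; from two separated molecules a barrier in free energy also counts the free motion that is lost when the two move as one at the saddle point, which the electronic energy leaves out. The trifluoromethyl member comes to a barrier of 18.6 kcal/mol in electronic energy, the methoxy member to one of 25.0 kcal/mol, a gap of 6.4 kcal/mol with the trifluoromethyl member as the lower. The barriers in free energy are 32.9 kcal/mol for the trifluoromethyl member and 38.5 kcal/mol for the methoxy member; the trifluoromethyl member's is the lower by 5.6 kcal/mol. From electronic energy to free energy the trifluoromethyl member's barrier moves by +14.3 kcal/mol and the methoxy member's by +13.5 kcal/mol; the gap, the methoxy member's barrier less the trifluoromethyl member's, goes from +6.4 kcal/mol to +5.6 kcal/mol: a move of 0.8 kcal/mol. Taking the counted pairs of the class together, 533 pairs of 315 reactions, the median size of a barrier's move is 13.3 kcal/mol, that of a gap's move 0.6 kcal/mol; 1.9 kcal/mol or less is the move of eight gaps in ten; 344 of the pairs have a gap that is called in electronic energy: in free energy the order is kept in 265 of these, turned round in 4 and too close to call in 75; this pair is among those counted. Should a further pair of this class come up, take the gap in electronic energy as the estimate of the gap in free energy, usually to within 1.9 kcal/mol; a single barrier is another matter: its median move, 13.3 kcal/mol, is at least twice the gap's, 0.6 kcal/mol; these numbers are on the change of the kind of energy alone, not on how true the harmonic treatment is. This pair's own move of the gap, 0.8 kcal/mol, lies within the 1.9 kcal/mol that covers eight cases of ten; the trifluoromethyl member has the lower barrier in electronic energy and in free energy alike: the order holds.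

How often such an estimate holds was counted on some computed cases of the class; for further cases it may hold less often.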